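`C[C:8](C)=[C:6]=O.C[C:4]#[CH:2]`

What does putting a methoxymethyl group in place of the methyl group on C4 do to the barrier of the ring closure between `C[C:8](C)=[C:6]=O` and a terminal alkyne, and what does the transition state look like in each case?

The drawings come first. The ketene `C[C:8](C)=[C:6]=O` is the same in both reactions: C8 bears two methyl groups, and C6 bears the oxygen. The alkyne is `[CH:2]#[C:4]C` in the methyl member and `[CH:2]#[C:4]COC` in the methoxymethyl member. In each alkyne C2 is the terminal carbon with its hydrogen, and C4 is the internal carbon that carries the varied group. Two bonds form, C8-C4 and C6-C2, and C8-C6 drops to a single bond while C2-C4 drops to a double bond. The varied group sits directly on C4, an atom of a new bond. In the methoxymethyl group one carbon lies between C4 and the oxygen. The products, `CC1=CC(=O)C1(C)C` and `COCC1=CC(=O)C1(C)C`, each hold a four-membered ring.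

The forecaster reasoned that C6-C2 would run ahead of C8-C4 and would leave C4 short of electrons. It reasoned that the group on C4 would decide how well that deficit was tolerated. The forecaster thought that a methyl group would donate to C4 and steady it. The forecaster judged that the oxygen of the other group would only pull electrons inductively through the carbon between. It expected that group to be the poorer donor and to destabilize C4 slightly. The forecaster concluded that the methyl member would have the lower barrier. It expected a limited gap because the oxygen would act purely inductively from one bond away.

The level is ωB97M-V/def2-TZVP//B3LYP-D3(BJ)/def2-SVP in the gas phase and the energies are given in electronic energy, unless something else is named; a barrier is counted from the separated molecules. On the direction of the effect, the blind forecast that the methyl member would have the lower barrier does not hold: the barrier in electronic energy above the separated molecules at ωB97M-V/def2-TZVP//B3LYP-D3(BJ)/def2-SVP in the gas phase for the methoxymethyl member, 25.5 kcal/mol, is lower than that for the methyl member, 27.1 kcal/mol. The blind forecast of 1.5 kcal/mol for the gap by which the methyl member would lie below the other, both barriers taken in electronic energy above the separated molecules at ωB97M-V/def2-TZVP//B3LYP-D3(BJ)/def2-SVP in the gas phase, came out 3.1 kcal/mol too large. The barrier in electronic energy above the separated molecules at ωB97M-V/def2-TZVP//B3LYP-D3(BJ)/def2-SVP in the gas phase of the methyl member lies 1.6 kcal/mol above that of the methoxymethyl member.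

The transition states come next. The bond to ask about is C8-C4, the one on the atom with the varied group, and beside it stands C6-C2. Bond orders are Wiberg bond orders in the IAO basis, at B3LYP-D3(BJ)/def2-SVP. At the transition state of the methyl member, C6-C2 is further along than C8-C4, and at the transition state of the methoxymethyl member, C6-C2 is further along than C8-C4. Set side by side, the two members are about the same in the mean share of their change in bond order that the two forming bonds have made, the share of its change in bond order that C8-C4 has made, the share of its change in bond order that C6-C2 has made and the synchronicity, all at the transition state. As for the place on the path, the transition state is early in both members.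

The step ends at the two ring products. For this end of the step, the reaction energy in electronic energy between the separate, relaxed molecules of the two sides at ωB97M-V/def2-TZVP//B3LYP-D3(BJ)/def2-SVP in the gas phase for the methoxymethyl member, -45.4 kcal/mol, and that for the methyl member, -44.5 kcal/mol, are about the same. Last comes a second pair of barriers: the barrier in electronic energy above the separated molecules at B3LYP-D3(BJ)/def2-SVP in the gas phase for the methoxymethyl member, 17.8 kcal/mol, is lower than that for the methyl member, 19.8 kcal/mol.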